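`CN(C)C(=O)[CH:3]=[N+:2]=[N-:1].FC(F)(F)[C:6]#[CH:7]>>CN(C)C(=O)[C@H:3]1[N:2]=[N:1][CH:7]=[C:6]1C(F)(F)F`

`c1ccc([CH:3]=[N+:2]=[N-:1])cc1.FC(F)(F)[C:6]#[CH:7]>>FC(F)(F)[C:6]1=[CH:7][N:1]=[N:2][C@@H:3]1c1ccccc1`

Each of the two reactions drawn here, read from left to right, is a 1,3-dipolar cycloaddition of a diazo compound to an alkyne.

One swap separates the two: the group on C3. The dimethylcarbamoyl member has a dimethylcarbamoyl group there, its carbonyl carbon bonded to C3 and to a nitrogen that bears two methyl groups. The phenyl member has a phenyl ring there, attached through one ring carbon. C3 gains a bond in the reaction, which puts the changed group directly on a reacting atom.

Everything else is shared. Each diazo compound is a chain of C3, N2 and N1, with one hydrogen on C3, a positive formal charge on N2 and a negative one on N1. The partner in both reactions is the same terminal alkyne: C6 bears a trifluoromethyl group, C7 bears a hydrogen, and a triple bond joins the two.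

Two new bonds form, C3-C6 and N1-C7, and no bond breaks as drawn. C3-N2 drops to a single bond. C6-C7 drops to a double bond.

Each product is a neutral five-membered ring, with the ring path C3, N2, N1, C7, C6 and back to C3. Its nitrogens are drawn with a double bond between them. C3 now carries four different substituents: hydrogen, N2, C6 and the group that differs between the members. The trifluoromethyl group stays on C6, and C7 keeps its hydrogen.

Both media use one set of geometries, optimised in the gas phase; no lower barrier is named where the two lie within 1.0 kcal/mol; the barriers are given in electronic energy, all of them at B3LYP-D3(BJ)/def2-SVP; for either member a barrier is the height above the separated molecules.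

The barriers in the gas phase are 8.3 kcal/mol for the dimethylcarbamoyl member and 6.4 kcal/mol for the phenyl member, a gap of 1.9 kcal/mol with the phenyl member as the lower.

The dimethylcarbamoyl member comes to a barrier of 9.2 kcal/mol in a conductor-like polarizable continuum model of toluene, the phenyl member to one of 7.1 kcal/mol: the phenyl member has the lower barrier, by 2.1 kcal/mol.

The change from the gas phase to the conductor-like model of toluene moves the dimethylcarbamoyl member's barrier by +0.9 kcal/mol and the phenyl member's by +0.7 kcal/mol; the phenyl member's barrier less the dimethylcarbamoyl member's makes a gap of -1.9 kcal/mol before the change and of -2.1 kcal/mol after, a move of 0.2 kcal/mol.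

Taking the counted pairs of the class together, 326 pairs of 312 reactions, the same change of medium moves a barrier by 0.9 kcal/mol in the median and a pair's gap by 0.3 kcal/mol, sizes without sign; eight of ten gaps move by 0.7 kcal/mol or less; where the gap is called in the gas phase, in 225 pairs, the order holds in the conductor-like model of toluene in 211, turns in none and is too close to call in 14; this pair is one of those counted.

With a further pair of the class in view, the gap in the conductor-like model of toluene is usually found within 0.7 kcal/mol of the gap in the gas phase; the barriers themselves move at least twice as far: 0.9 kcal/mol in the median against 0.3 kcal/mol; how true the continuum model is lies outside these numbers.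

For this pair the gap's move is 0.2 kcal/mol: within the 0.7 kcal/mol that covers eight cases of ten; the pair's order holds: the phenyl member has the lower barrier in the gas phase and in the conductor-like model of toluene.

How often such an estimate holds was counted on some computed cases of the class; for further cases it may hold less often.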